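Look first at what sits on the reacting atoms. In `CC(C)(C)[C:1]#[N+:7][S-:4]` the carbon C1 carries a tert-butyl group, and in `Fc1ccccc1[C:1]#[N+:7][S-:4]` the same carbon carries a 2-fluorophenyl ring. From C1 the chain runs through N7 to S4 in both molecules. The partner in both reactions is `[CH:8]#[C:3]C(F)(F)F`, with a trifluoromethyl group on C3 and a hydrogen on C8. Which bonds must form? You need C1-C3 and S4-C8, and that closes the ring of `CC(C)(C)[c:1]1[n:7][s:4][cH:8][c:3]1C(F)(F)F` or of `Fc1ccccc1-[c:1]1[n:7][s:4][cH:8][c:3]1C(F)(F)F`. Where, then, is the change? It stands directly on C1, an atom that gains a bond, and you can see that in the product the varied group ends up right beside the trifluoromethyl group.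

What would you expect from the structures alone? The forecaster reasoned that the 2-fluorophenyl ring would conjugate with the carbon-nitrogen-sulfur unit. It reasoned that the ring would spread the charge developing in the transition state and ease the bending of the linear unit. The forecaster expected the tert-butyl group to offer no such conjugation. It expected that group to be forced toward the trifluoromethyl group as the new bond forms. The forecaster concluded that the 2-fluorophenyl member would have the lower barrier and guessed a size for the gap.

Energies are given in electronic energy at ωB97M-V/def2-TZVP//B3LYP-D3(BJ)/def2-SVP in the gas phase, unless something else is named, and a barrier is counted from the separated molecules. The blind forecast that the 2-fluorophenyl member would have the lower barrier holds: the barrier in electronic energy above the separated molecules at ωB97M-V/def2-TZVP//B3LYP-D3(BJ)/def2-SVP in the gas phase for the tert-butyl member, 7.9 kcal/mol, is higher than that for the 2-fluorophenyl member, 6.3 kcal/mol. As to the size of the gap, the blind forecast of 2.0 kcal/mol for the gap by which the 2-fluorophenyl member would lie below the other, both barriers taken in electronic energy above the separated molecules at ωB97M-V/def2-TZVP//B3LYP-D3(BJ)/def2-SVP in the gas phase, came out 0.4 kcal/mol too large, which counts as a hit. Where does that leave the two members? In the calculation, the barrier in electronic energy above the separated molecules at ωB97M-V/def2-TZVP//B3LYP-D3(BJ)/def2-SVP in the gas phase of the tert-butyl member lies 1.6 kcal/mol above that of the 2-fluorophenyl member.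

Now go to the transition states, one bond at a time. The varied group stands on C1. Start with C1-C3: how long is it? The calculation finds that C1-C3 at the transition state of the tert-butyl member, 2.52 Å, is longer than that bond at the transition state of the 2-fluorophenyl member, 2.41 Å. Then take S4-C8, the bond at the sulfur end. Here S4-C8 at the transition state of the 2-fluorophenyl member, 2.61 Å, is longer than that bond at the transition state of the tert-butyl member, 2.56 Å.

Bond orders are Wiberg bond orders in the IAO basis, at B3LYP-D3(BJ)/def2-SVP. How far have the bonds come by that count? The two members are about the same in the share of its change in bond order that C1-C3 has made and the share of its change in bond order that S4-C8 has made, all at the transition state, and the transition state is early in both members.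

Where does each reaction end? As computed, the reaction energy in electronic energy between the separate, relaxed molecules of the two sides at ωB97M-V/def2-TZVP//B3LYP-D3(BJ)/def2-SVP in the gas phase for the 2-fluorophenyl member, -91.6 kcal/mol, is lower than that for the tert-butyl member, -88.9 kcal/mol. What of the method that built the geometries? Computed with it, the barrier in electronic energy above the separated molecules at B3LYP-D3(BJ)/def2-SVP in the gas phase for the 2-fluorophenyl member, 2.8 kcal/mol, and that for the tert-butyl member, 2.4 kcal/mol, are about the same.

Does the barrier go along with the C1-C3 distance here?

In this pair the lower barrier in electronic energy above the separated molecules at ωB97M-V/def2-TZVP//B3LYP-D3(BJ)/def2-SVP in the gas phase goes with the shorter C1-C3 distance at the transition state.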